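Exam question: what happens to the bonds and to the energy along the path of `CC(=O)[C:2]1=[CH:4][C:6](=O)[C:9]1(C)C>>CC(=O)[C:2]([CH:4]=[C:6]=O)=[C:9](C)C`?

Start at the reactant end of the path, with the drawn structure `CC(=O)[C:2]1=[CH:4][C:6](=O)[C:9]1(C)C`. This molecule holds a four-membered ring. Its ring atoms are C2, C4, C6 and C9, linked in that order, with C9 joined back to C2. C2 bears an acetyl group and carries the ring's double bond to C4. C4 bears one hydrogen. C6 is a carbonyl carbon, with its oxygen outside the ring. C9 bears two methyl groups and no hydrogen.

The other end of the path is `CC(=O)[C:2]([CH:4]=[C:6]=O)=[C:9](C)C`. The ring is gone in this drawing. C6 stands in a chain of two double bonds, one to C4 and one to its oxygen. C9 keeps its two methyl groups and is joined to C2 by a double bond.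

Reading the two drawings against each other gives the changes. C6-C9 breaks. C6-C4 rises to a double bond. C2-C9 rises to a double bond. C4-C2 drops to a single bond. Of these four bonds, one breaks and three change their order, and no new link between atoms forms. Counting neighbours gives the same result: C6 has three in the reactant and two in the product, C9 has four and then three, while C2 and C4 keep three each. The acetyl group stays on C2 in both drawings. As drawn, from left to right, this step is an electrocyclic ring opening of a cyclobutenone to a vinylketene.

That leaves these questions. Does the path run in one stage or in more? How does C6-C9 stretch along it? Where does the transition state lie, and how high does it stand? How do the two ends of the path compare?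

In this answer, what follows is electronic energy at B3LYP-D3(BJ)/def2-SVP in the gas phase wherever nothing else is named, with each barrier counted from the minimum at the reactant end of the path. Likewise, by bond order is meant the Wiberg bond order in the IAO basis, by charge the IAO charge.

On the number of stages, the path has a single stage.

The bond to watch is the ring link between the carbonyl carbon and the carbon with the two methyl groups. On the climb, 26% into the stretch of the path in which the bonds change, the electronic energy at B3LYP-D3(BJ)/def2-SVP in the gas phase stands at 22.2 kcal/mol above the minimum at the reactant end of the path; C6-C9 is 1.88 Å long (bond order 0.67).

Where along the stretch does this link pass the middle of its change? C6-C9 reaches half of its change at 42% of the stretch of the path in which the bonds change.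

The next place to look is the saddle point. The transition state lies at 47% of that stretch. Judged by how far the bond changes have come, the transition state is central.

How high is it? The calculation finds a 27.9 kcal/mol barrier in electronic energy above the minimum at the reactant end of the path at B3LYP-D3(BJ)/def2-SVP in the gas phase. Beside it stands a 31.8 kcal/mol barrier in electronic energy above the minimum at the reactant end of the path at ωB97M-V/def2-TZVP//B3LYP-D3(BJ)/def2-SVP in the gas phase.

Beyond the saddle point, the same ring link remains the thing to look at. Next, 77% into the stretch of the path in which the bonds change, the electronic energy at B3LYP-D3(BJ)/def2-SVP in the gas phase stands at 20.8 kcal/mol above the minimum at the reactant end of the path; C6-C9 is 2.40 Å long (bond order 0.14). The point at 77% of that stretch is not the path's end: its energy stands 22.7 kcal/mol above the minimum at the product end of the path. The step has a -1.9 kcal/mol reaction energy in electronic energy between the minima at the two ends of the path at B3LYP-D3(BJ)/def2-SVP in the gas phase.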